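`c1ccc([N+:9]([BH3-:6])=[CH2:2])cc1`

The bonds to be made and broken are H6-C2 and B6-H6, in the reaction `c1ccc([N+:9]([BH3-:6])=[CH2:2])cc1>>c1ccc([N:9]([BH2:6])[CH3:2])cc1`. As drawn, from left to right, this step is a hydride shift from boron to carbon in the Lewis adduct of a borane and an imine. The step starts from the Lewis adduct of the borane and the imine, and the B-N bond stays; the saddle point and the path are computed here for that adduct alone, in the gas phase. In the reactant, N9 carries a phenyl ring, the boron atom B6 and the methylene carbon C2, and the bond from N9 to C2 is drawn double. N9 bears a formal positive charge and B6 a formal negative charge. B6 holds three hydrogens, one of which is H6, and C2 holds two. B6-H6 breaks, and H6 ends up on the methylene carbon, where H6-C2 forms. C2-N9 drops to a single bond. In the product, C2 is a methyl carbon with three hydrogens, B6 bears two hydrogens and no formal charge, and N9 is neutral with three single bonds. The two barriers told here count from the reactant at its lowest located minimum; in this class one molecule passes through the saddle point; all at B3LYP-D3(BJ)/def2-SVP in the gas phase, the geometries and harmonic frequencies too. The zero-point energy is the vibrational energy left at absolute zero; the saddle point's share less the starting point's is added to the electronic barrier. This step's barrier: 26.8 kcal/mol in electronic energy, 25.4 kcal/mol with zero-point energy; the correction is -1.4 kcal/mol. 108 steps of the class are counted: their median correction is -1.4 kcal/mol, and four of five run from -1.7 kcal/mol to -0.9 kcal/mol; this step's correction lies inside that range. The rule to carry over: electronic barrier less 1.4 kcal/mol gives the barrier with zero-point energy, within 0.5 kcal/mol for at least four in five counted steps. For this step the median correction gives 25.4 kcal/mol, the computed barrier 25.4 kcal/mol: a gap of 0.0 kcal/mol, inside the margin.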